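`C[Si](C)(C)[N:3]=[N+:4]=[N-:7].Clc1ccc([C:1]#[CH:8])cc1>>C[Si](C)(C)[n:3]1[n:4][n:7][cH:8][c:1]1-c1ccc(Cl)cc1`

`C[Si](C)(C)[N:3]=[N+:4]=[N-:7].Fc1ccccc1[C:1]#[CH:8]>>C[Si](C)(C)[n:3]1[n:4][n:7][cH:8][c:1]1-c1ccccc1F`

The two reactions shown share their class: either one, taken from left to right as drawn, is a 1,3-dipolar cycloaddition of an azide to an alkyne.

The 4-chlorophenyl member and the 2-fluorophenyl member share one partner on the left-hand side: trimethylsilyl azide, a chain of three nitrogens, N3, N4 and N7, with the silicon on N3. The other partner in each is a terminal alkyne, with C1 triple-bonded to C8, a hydrogen on C8 and a substituted benzene ring on C1. The right-hand side of each reaction holds a single molecule, a triazole: a five-membered ring of N3, N4, N7, C8 and C1.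

Two bonds are on the right-hand side that the left-hand side lacks. N3-C1 forms and N7-C8 forms, and with these two the ring closes. No link between two atoms is gone. N3-N4 drops to a single bond, N4-N7 becomes a ring bond, and C1-C8, a triple bond on the left, is a ring bond on the right.

The one group that changes is the substituted phenyl group: a 4-chlorophenyl group in the 4-chlorophenyl member, a 2-fluorophenyl group in the 2-fluorophenyl member. On both sides of each reaction it sits directly on C1, an atom whose bonds change. In the triazole, that carbon lies next to N3 and next to C8. The chlorine stands on the benzene carbon opposite the one joined to C1. The fluorine stands on the benzene carbon next to the one joined to C1.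

The structures of reactants and products were optimised once, at B3LYP-D3(BJ)/def2-SVP, and both levels use them; lower means further towards the negative; at 1.0 kcal/mol or less apart, two reaction energies are too close to call; only the level changes; the reaction energies stay electronic and in the gas phase; either member's reaction energy is a difference between the separate, relaxed molecules of the two sides: right-hand side less left-hand side.

The 4-chlorophenyl member has a reaction energy of -65.7 kcal/mol at B3LYP-D3(BJ)/def2-SVP, the 2-fluorophenyl member one of -67.7 kcal/mol; the difference comes to 2.0 kcal/mol, and the lower value belongs to the 2-fluorophenyl member.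

The reaction energies at ωB97M-V/def2-TZVP are -66.1 kcal/mol (the 4-chlorophenyl member) and -67.3 kcal/mol (the 2-fluorophenyl member); the two differ by 1.2 kcal/mol, with the 2-fluorophenyl member the lower.

Run the 2-fluorophenyl member's reaction forwards and the 4-chlorophenyl member's backwards, on paper: the energy of that exchange is the 2-fluorophenyl member's reaction energy less the 4-chlorophenyl member's.

The 4-chlorophenyl member's reaction energy shifts by -0.4 kcal/mol between B3LYP-D3(BJ)/def2-SVP and ωB97M-V/def2-TZVP; the 2-fluorophenyl member's shifts by +0.4 kcal/mol: the difference goes from -2.0 kcal/mol to -1.2 kcal/mol, a change of 0.8 kcal/mol.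

In this class, where 697 pairs of 504 reactions are counted, 0.4 kcal/mol is the median size of a difference's change, 0.6 kcal/mol that of a reaction energy's shift; in eight pairs out of ten the change is 0.8 kcal/mol or less; of 438 pairs with a lower member at B3LYP-D3(BJ)/def2-SVP, that member is still the lower at ωB97M-V/def2-TZVP in 398, the other one in none, and the call is too close in 40; this pair is one of the pairs counted for the class.

Given a further pair from this class, carry the difference at B3LYP-D3(BJ)/def2-SVP over unchanged; eight times out of ten the difference at ωB97M-V/def2-TZVP lies within 0.8 kcal/mol of that; the ranking is kept in 398 of 438 ranked pairs; for a single reaction energy the median shift is 0.6 kcal/mol: above a difference's 0.4 kcal/mol, yet under twice that; the accuracy of either level is not what these counts test.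

Carried over unchanged, this pair's difference would be off by 0.8 kcal/mol, within the 0.8 kcal/mol allowed; at B3LYP-D3(BJ)/def2-SVP as at ωB97M-V/def2-TZVP, the lower reaction energy belongs to the 2-fluorophenyl member.

How often such an estimate holds was counted on some computed cases of the class; for further cases it may hold less often.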